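Which bonds have to be made and which broken between the labelled atoms of `C[C:6]#[N+:1][O-:4].c1coc([C:3]#[N:7])n1>>C[c:6]1[n:1][o:4][c:3](-c2ncco2)[n:7]1`?

As drawn, from left to right, this step is a 1,3-dipolar cycloaddition of a nitrile oxide to a cyano group.

Two bonds form, C6-N7 and O4-C3, and no atom leaves its partner. C6-N1 and N7-C3, each a triple bond on the left, stand as ring bonds on the right.

What are the two molecules? `C[C:6]#[N+:1][O-:4]` is the nitrile oxide: C6 is triply bonded to N1, which carries a formal positive charge, and N1 is bonded to O4, which carries a formal negative charge. `[N:7]#[C:3]c1ncco1` is an oxazole with a cyano group, C3 triply bonded to N7.

What sits at the reacting atoms? A methyl group stands on C6. C3 is attached to the oxazole carbon between the ring oxygen and the ring nitrogen. O4 and N7 are terminal atoms and bear no substituent.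

What comes out? The product is `C[c:6]1[n:1][o:4][c:3](-c2ncco2)[n:7]1`, an uncharged oxadiazole, whose five-membered ring holds C6, N1, O4, C3 and N7.

The level is B3LYP-D3(BJ)/def2-SVP throughout, and the kind of energy is electronic; the structures are the gas-phase ones throughout, and a solvent model is laid on them in single-point calculations; each barrier stands above the separated molecules.

This step has a barrier of 10.1 kcal/mol in the gas phase and one of 12.7 kcal/mol in a conductor-like polarizable continuum model of acetonitrile, a shift of +2.6 kcal/mol with the change of medium.

Looking at all 66 counted steps of this class, the same change of medium shifts the barrier by +3.7 kcal/mol in the median, and by +2.7 kcal/mol to +5.1 kcal/mol in eight of ten; this step, itself counted, lies below that span.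

As for a further step of this class, to get the barrier in the conductor-like model of acetonitrile, add 3.7 kcal/mol to the one in the gas phase, plus or minus 1.4 kcal/mol, the farthest that the span runs from its median; the margin speaks of the shift alone and leaves open whether the continuum model is right.

Worked through for this step, 10.1 kcal/mol plus 3.7 kcal/mol equals 13.8 kcal/mol; the barrier computed in the conductor-like model of acetonitrile is 12.7 kcal/mol; the gap, 1.1 kcal/mol, lies inside the margin; with nothing added the gap would be 2.6 kcal/mol; a step past the span's end nearer the median may still be inside the margin, which goes by the longer side.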